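`O=[S@:4]1[CH2:7][CH:2]=[CH:9][C@@H:8](c2ccoc2)[O:6]1`

Start with what sits around the reacting atoms. S4 carries an exocyclic oxygen and is bonded to O6 and to the methylene carbon C7. C8 carries a furyl group and is bonded to O6 and C9, and the ring double bond C2-C9 lies between C7 and C8. Here is the step in full: `O=[S@:4]1[CH2:7][CH:2]=[CH:9][C@@H:8](c2ccoc2)[O:6]1>>O=[S:4]=[O:6].c1cc(/[CH:8]=[CH:9]/[CH:2]=[CH2:7])co1`. The step drawn here, read from left to right, is a retro-hetero-Diels-Alder loss of sulfur dioxide from a sultine to a diene.

Which bonds change? C7-S4 breaks and C8-O6 breaks. C7-C2 and C9-C8 each rise to a double bond, as does O6-S4, and C2-C9 drops to a single bond.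

What would you expect before any calculation? You would expect both bonds to break in one concerted event. The forecaster thought that C8-O6 would be the more advanced of the two. The furyl group should stabilise the partial positive character on C8. It should also extend the conjugation of the new diene. The barrier should therefore sit below that of the unsubstituted ring. The forecaster assumed that rings of this kind lost sulfur dioxide under mild heating. The forecaster reasoned that adding sulfur dioxide to a diene ran downhill in electronic energy. The loss should then cost energy, and the furyl conjugation should soften that cost.

How high is the climb? What follows is electronic energy at ωB97M-V/def2-TZVP on geometries from B3LYP-D3(BJ)/def2-SVP in the gas phase wherever nothing else is named, with each barrier counted from the reactant at its lowest located minimum. The calculation finds a 19.2 kcal/mol barrier in electronic energy above the reactant at its lowest located minimum at ωB97M-V/def2-TZVP//B3LYP-D3(BJ)/def2-SVP in the gas phase. As for that height, the blind forecast of 25.0 kcal/mol for the barrier in electronic energy above the reactant at its lowest located minimum at ωB97M-V/def2-TZVP//B3LYP-D3(BJ)/def2-SVP in the gas phase was 5.8 kcal/mol too high.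

Now go through the kinds of energy. Zero-point energy is the vibrational energy that a molecule keeps even in its lowest state. With that term included, you have a 17.6 kcal/mol barrier in electronic energy with zero-point energy above the reactant at its lowest located minimum at ωB97M-V/def2-TZVP//B3LYP-D3(BJ)/def2-SVP in the gas phase. Next comes a 17.8 kcal/mol barrier in enthalpy above the reactant at its lowest located minimum at ωB97M-V/def2-TZVP//B3LYP-D3(BJ)/def2-SVP in the gas phase. Turn to free energy and you meet a 17.2 kcal/mol barrier in free energy (harmonic, 1 atm) above the reactant at its lowest located minimum at ωB97M-V/def2-TZVP//B3LYP-D3(BJ)/def2-SVP in the gas phase. A separate treatment of the soft vibrations brings a 17.4 kcal/mol barrier in free energy (low modes after Grimme, 1 atm) above the reactant at its lowest located minimum at ωB97M-V/def2-TZVP//B3LYP-D3(BJ)/def2-SVP in the gas phase. What of the standard state? Change it and you read a 17.2 kcal/mol barrier in free energy (harmonic, 1 M) above the reactant at its lowest located minimum at ωB97M-V/def2-TZVP//B3LYP-D3(BJ)/def2-SVP in the gas phase. The same change with the soft vibrations treated apart yields a 17.4 kcal/mol barrier in free energy (low modes after Grimme, 1 M) above the reactant at its lowest located minimum at ωB97M-V/def2-TZVP//B3LYP-D3(BJ)/def2-SVP in the gas phase.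

Where does the count start? The path has a starting point of its own, which gives a 19.2 kcal/mol barrier in electronic energy above the minimum at the reactant end of the path at ωB97M-V/def2-TZVP//B3LYP-D3(BJ)/def2-SVP in the gas phase.

Where does the step lead? The path ends with a reaction energy in electronic energy between the minima at the two ends of the path at ωB97M-V/def2-TZVP//B3LYP-D3(BJ)/def2-SVP in the gas phase that comes to 3.3 kcal/mol. Its geometries alone give a reaction energy in electronic energy between the minima at the two ends of the path at B3LYP-D3(BJ)/def2-SVP in the gas phase that comes to 3.7 kcal/mol. Full separation brings a reaction energy in electronic energy between the separate, relaxed molecules of the two sides at ωB97M-V/def2-TZVP//B3LYP-D3(BJ)/def2-SVP in the gas phase that comes to 5.2 kcal/mol. The blind forecast of 7.0 kcal/mol for the reaction energy in electronic energy between the separate, relaxed molecules of the two sides at ωB97M-V/def2-TZVP//B3LYP-D3(BJ)/def2-SVP in the gas phase was 1.8 kcal/mol too high, which counts as a hit.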